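I take the step as drawn: `[N:9]1(Cc2cc(ccc2)Cl)CN(Cc2cccc(c2)Cl)CC1.C(=C)[CH2:6][Br:2]>>C=C[CH2:6][N@@+:9]1(Cc2cccc(Cl)c2)CCN(Cc2cccc(Cl)c2)C1.[Br-:2]`. The substrate holds a five-membered ring with two nitrogens in it. N9 is one of these two. N9 carries a chlorobenzyl group and two ring carbons, which makes three carbon neighbours. In the allyl bromide, C6 carries Br2 and a vinyl group. N9-C6 forms. C6-Br2 breaks. In the product N9 has four carbon neighbours and a positive charge, and Br2 stands alone as bromide. The change drawn is a halide displacement at carbon by a tertiary amine.

So what do I call the barrier of this one saddle point? Which kind of energy do I quote? From which zero do I count? I answer these one at a time.

I fix my setting: barriers count from the isolated molecules, in gas-phase electronic energy, where nothing else is named. The origin of the energies and coordinates is OrbMol v2, a neural network potential. In that setting this step has a barrier of 21.4 kcal/mol in electronic energy above the separated molecules. A single starting conformer lies behind the barrier.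

Next I leave the bare electronic energy and go to free energy. The low modes need a word. The treatment after Grimme places each vibration's entropy between that of a harmonic oscillator and that of a free rotor, with softer vibrations closer to the rotor, and it leaves zero-point energy and enthalpy harmonic. Free energy (1 atm, 298 K, low modes treated after Grimme) instead of electronic energy raises the barrier measured from the separate molecules by 14.6 kcal/mol. I write that down as a barrier of 36.0 kcal/mol in free energy above the separated molecules.

Now the zero. Two molecules offer me two places to begin the count. Counting from the two partners' complex instead of the isolated molecules puts 4.1 kcal/mol on the electronic barrier. I note this as a barrier of 25.5 kcal/mol in electronic energy above the complex of the two partners. I keep that zero and return to free energy, which gives a barrier of 28.0 kcal/mol in free energy above the complex of both partners. The potential was trained to match ωB97M-V with def2-TZVPD.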